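In the reactant `C=[CH:6][CH:8](N)[N:1]=[O:7]` the carbon C8 bears three groups that matter here: an amino group, the nitroso group through N1, and a vinyl group through its inner carbon C6. N1 is joined to C8 by a single bond and to O7 by a double bond. In the product `C=[CH:6]/[N+:1]([O-:7])=[CH:8]/N` the vinyl group sits on nitrogen. C6-N1 forms and C8-C6 breaks. C8-N1 rises to a double bond, N1-O7 drops to a single bond, and the drawing now places a positive formal charge on N1 and a negative one on O7. The amino group stays on C8 throughout. The atoms C6, C8 and N1 make up a three-membered ring at the transition state, while the changing bond to O7 lies outside it.

What would one expect from these structures alone? The forecaster reasoned that the amino lone pair would steady the cationic character that C8 should take on as its bond to the vinyl group loosens. It reasoned further that the vinyl pi system could bridge C8 and N1, so that the two bonds would share electron density. From both effects the forecaster concluded that the shift should pass through a single bridged transition state with no intermediate. Within that step the forecaster expected the contact between C6 and N1 to develop ahead of the rupture at C8, because the nitroso nitrogen was thought to be electrophilic enough to engage the vinyl pi system before the carbon-carbon bond would lengthen. The forecaster argued that no large driving force should push the transition state toward either end, so it expected a position midway. For the barrier the forecaster reasoned that bridged shifts onto a heteroatom would be costly, and that the amino group should temper the cost.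

Two conventions are needed for the path itself. For the energies, what follows is electronic energy at B3LYP-D3(BJ)/def2-SVP in the gas phase wherever nothing else is named, with each barrier counted from the minimum at the reactant end of the path. For the bonds, by bond order is meant the Wiberg bond order in the IAO basis.

On the reactant side of the path the thing to look at is the pair of contacts that C6 keeps with its two neighbours in the ring: at 24% of the stretch of the path in which the bonds change the electronic energy at B3LYP-D3(BJ)/def2-SVP in the gas phase is 22.3 kcal/mol above the minimum at the reactant end of the path, with C6-N1 at 1.95 Å (bond order 0.23), C8-C6 at 1.68 Å (0.76). The top of the profile is located next: the transition state lies at 45% of the stretch of the path in which the bonds change. Regarding that location, the blind forecast that the transition state would be central holds: judged by how far the bond changes have come, the transition state is central. At the top the calculation finds a barrier in electronic energy above the minimum at the reactant end of the path at B3LYP-D3(BJ)/def2-SVP in the gas phase that comes to 32.5 kcal/mol. A single-point refinement on the same geometry yields a barrier in electronic energy above the minimum at the reactant end of the path at ωB97M-V/def2-TZVP//B3LYP-D3(BJ)/def2-SVP in the gas phase that comes to 35.9 kcal/mol. The blind forecast of 31.0 kcal/mol for the barrier in electronic energy above the minimum at the reactant end of the path at B3LYP-D3(BJ)/def2-SVP in the gas phase was 1.5 kcal/mol too low, which counts as a hit.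

Beyond the top the same two contacts of C6 are worth a second look, now on the product side: at 74% of the stretch of the path in which the bonds change the electronic energy at B3LYP-D3(BJ)/def2-SVP in the gas phase is 20.5 kcal/mol above the minimum at the reactant end of the path, with C6-N1 at 1.49 Å (bond order 0.91), C8-C6 at 2.06 Å (0.13).

How do the two bond changes stand in relation to each other? The midpoints of the changes can be placed on the path: C6-N1 is half changed at 42% of the stretch of the path in which the bonds change, and C8-C6 is half changed at 43% of that stretch. As to the sequence, the blind forecast that C6-N1 would change before C8-C6 along the path does not hold: along the path C6-N1 and C8-C6 change together. On the overall form of the profile, the forecast that the path would run in one stage holds: the path runs in one stage.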